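Notes to self on the rearrangement `C[C:7](O[O:9][CH2:5]N)=[O:4]>>C[C:7]1([O:4][CH2:5]N)O[O:9]1`.

Start with what the drawing shows. The reactant `C[C:7](O[O:9][CH2:5]N)=[O:4]` is a peroxy ester. C7 is the carbonyl carbon: it carries a methyl group, the double bond to O4, and a single bond to the unlabelled peroxide oxygen. That oxygen is bonded to O9, and O9 is bonded to the methylene carbon C5, which also carries an amino group. So C5 sits between a nitrogen and a peroxide oxygen, and C7 sits two bonds away from O9.

In the product `C[C:7]1([O:4][CH2:5]N)O[O:9]1` C7 is part of a three-membered ring made of C7, the unlabelled oxygen and O9. The oxygen-oxygen bond is still there on both sides of the arrow. The aminomethyl group now hangs on O4.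

Bookkeeping of the bonds. C7-O9 forms, which closes the small ring. C5-O4 forms, giving the new ether link. C5-O9 breaks, so the methylene carbon leaves the peroxide. C7-O4 drops to a single bond. The reacting atoms C7, O4, C5 and O9 make a ring of four atoms in the transition state. In effect the aminomethyl group moves from O9 to O4 while O9 takes hold of C7.

Questions to carry along the path. Where do the three changing contacts of C5 and C7 stand at a point near the start of the stretch? Does C5 pick up O4 while it lets go of O9, or one after the other? Where on the path does the transition state lie? How high is the barrier?

Two conventions, written down once. For the electronic bookkeeping, the charges are IAO charges and the bond orders are of Wiberg's kind, in the IAO basis. For the energies, unless something else is named, an energy here is an electronic energy at B3LYP-D3(BJ)/def2-SVP in the gas phase, and a barrier is counted from the minimum at the reactant end of the path.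

The thing to look at near the start of the stretch is C5 and its two oxygens, plus the distance from O9 to C7. The calculation gives that at 25% of the stretch of the path in which the bonds change the electronic energy at B3LYP-D3(BJ)/def2-SVP in the gas phase is 42.9 kcal/mol above the minimum at the reactant end of the path, with C7-O9 at 1.82 Å (bond order 0.27), C5-O4 at 2.64 Å (0.02), C5-O9 at 1.97 Å (0.49).

As for the sequence at C5, along the path C5-O9 changes before C5-O4. For the two new bonds, along the path C5-O4 lags behind C7-O9.

Next question: where is the top? The calculation finds that the transition state lies at 59% of the stretch of the path in which the bonds change. The climb comes out as a 62.3 kcal/mol barrier in electronic energy above the minimum at the reactant end of the path at B3LYP-D3(BJ)/def2-SVP in the gas phase. A single-point energy on the same geometries gives a 61.3 kcal/mol barrier in electronic energy above the minimum at the reactant end of the path at ωB97M-V/def2-TZVP//B3LYP-D3(BJ)/def2-SVP in the gas phase.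

Past the top, what remains to check is the contact between C5 and O4, and what is left between C5 and O9. On the product side of the path, the calculation gives that at 75% of the stretch of the path in which the bonds change the electronic energy at B3LYP-D3(BJ)/def2-SVP in the gas phase is 53.7 kcal/mol above the minimum at the reactant end of the path, with C7-O9 at 1.44 Å (bond order 0.78), C5-O4 at 2.14 Å (0.40), C5-O9 at 2.57 Å (0.04).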